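In the ether `[CH2:1]=[CH:10][CH2:3][O:11][c:2]1cc[c:9](-c2ccccc2F)[cH:6][cH:4]1`, O11 sits on the ring carbon C2 and carries an allyl chain: C3 is the methylene bound to O11, C10 is the next carbon, and C1 is the terminal methylene of the double bond. C4 is the ring carbon next to C2 and bears a hydrogen. C6 stands next to C4, and C9, the ring carbon opposite C2, carries the fluorophenyl group. The step as drawn is `Fc1ccccc1-[c:9]1cc[c:2]([O:11][CH2:3][CH:10]=[CH2:1])[cH:4][cH:6]1>>Fc1ccccc1[C:9]1=[CH:6][C@H:4]([CH2:1][CH:10]=[CH2:3])[C:2](=[O:11])C=C1`.

As drawn, from left to right, this step is a Claisen-type [3,3]-sigmatropic rearrangement of an allyl vinyl or allyl aryl ether, sulfide or amine.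

In the drawn product `[CH2:3]=[CH:10][CH2:1][C@H:4]1[CH:6]=[C:9](c2ccccc2F)C=C[C:2]1=[O:11]`, C4-C1 forms and O11-C3 breaks, C2-O11 rises to a double bond, C3-C10 rises to a double bond, and C10-C1 drops to a single bond. C4 now holds a hydrogen and the chain, and C3 is its terminal methylene. The transition state of this path has the boat shape: the six atoms of the ring in which the bonds form and break lie roughly as in the boat form of cyclohexane.

The forecaster reasoned that a boat should cost energy relative to a chair, and that the barrier should carry this penalty on top. It reasoned that the oxygen could carry a developing negative charge, so O11-C3 should break ahead of C4-C1 forming. The forecaster expected a late transition state, since the ring should be substantially disrupted before the new bond is well formed. The forecaster expected one concerted passage over a single saddle.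

What follows is electronic energy at B3LYP-D3(BJ)/def2-SVP in the gas phase wherever nothing else is named, with each barrier counted from the minimum at the reactant end of the path. The bond orders are of Wiberg's kind, in the IAO basis.

The two bonds to watch are C4-C1 and O11-C3, and at 25% of the stretch of the path in which the bonds change the electronic energy at B3LYP-D3(BJ)/def2-SVP in the gas phase is 28.9 kcal/mol above the minimum at the reactant end of the path, with C4-C1 at 2.57 Å (bond order 0.09), O11-C3 at 1.84 Å (0.62).

Where does the transition state lie? The transition state comes at 55% of the stretch of the path in which the bonds change. The blind forecast that the transition state would be late does not hold: judged by how far the bond changes have come at the transition state, 55% on average (under 40% early, over 60% late), the transition state is central; the per cent of the stretch says where it lies on the way, which is another measure.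

Do C4-C1 and O11-C3 change together or one after the other? The blind forecast that O11-C3 would change before C4-C1 along the path holds: along the path C4-C1 lags behind O11-C3. O11-C3 is half changed at 35% of the stretch of the path in which the bonds change, and C4-C1 is half changed at 66% of that stretch.

The blind forecast that the path would run in one stage holds: the path runs in one stage.

How high is the barrier? The step carries a 44.1 kcal/mol barrier in electronic energy above the minimum at the reactant end of the path at ωB97M-V/def2-TZVP//B3LYP-D3(BJ)/def2-SVP in the gas phase. The path's own profile carries a 36.9 kcal/mol barrier in electronic energy above the minimum at the reactant end of the path at B3LYP-D3(BJ)/def2-SVP in the gas phase. The blind forecast of 40.0 kcal/mol for the barrier in electronic energy above the minimum at the reactant end of the path at B3LYP-D3(BJ)/def2-SVP in the gas phase came out 3.1 kcal/mol too high.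

Beyond the saddle the bonds to read are again C4-C1 and O11-C3, and at 97% of the stretch of the path in which the bonds change the electronic energy at B3LYP-D3(BJ)/def2-SVP in the gas phase is 24.1 kcal/mol above the minimum at the reactant end of the path, with C4-C1 at 1.70 Å (bond order 0.84), O11-C3 at 2.57 Å (0.03). At 97% of that stretch the path is not yet at its end: the energy there lies 11.7 kcal/mol above the minimum at the product end of the path. The calculation gives a reaction energy of 12.4 kcal/mol in electronic energy between the minima at the two ends of the path at B3LYP-D3(BJ)/def2-SVP in the gas phase.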